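Start with the groups on the reacting atoms, as you see them drawn: `CCC[CH-:8][S+:4](CC)[CH2:2][CH3:1]>>CCC[CH2:8][S:4]CC.[CH2:2]=[CH2:1]`. As drawn, from left to right, this step is an alpha',beta elimination of a free sulfonium ylide over five centres, the ylide carbon taking the beta hydrogen, giving an alkene and a sulfide. What does the drawing put at S4? You see a formal positive charge and three carbons: the ylide carbon C8, the methylene carbon C2 of one ethyl group, and the carbon of another ethyl group that carries no label. And at C8? It holds the formal negative charge, one hydrogen and a propyl chain. C2 is joined to C1, the methyl end of its ethyl group, and C1 bears H1. Which bonds change? H1-C1 breaks, H1-C8 forms and C2-S4 breaks, while C1-C2 rises to a double bond. What stands on the product side? You get ethene from C1 and C2, and a neutral sulfide whose S4 bears two carbons, with C8 now a methylene group carrying the former H1. Both barriers are electronic energies in the gas phase, counted from the reactant at its lowest located minimum, on geometries from B3LYP-D3(BJ)/def2-SVP. 10.7 kcal/mol at B3LYP/def2-SVP, 11.2 kcal/mol at B3LYP-D3(BJ)/def2-SVP: this step's barrier moves by +0.5 kcal/mol between the two. For that change the class's median is +0.2 kcal/mol over 62 steps computed alike; eight of ten lie between -0.9 kcal/mol and +0.8 kcal/mol; this step lies inside that span. The class's median move, +0.2 kcal/mol, is slight, and the allowance is what counts; for a next step of this class computed alike, add the class's median to its barrier at B3LYP/def2-SVP and allow 1.1 kcal/mol either way for the barrier at B3LYP-D3(BJ)/def2-SVP: the sum lay that near in eight of ten or more of the steps counted. The bare distance between this step's two barriers is 0.5 kcal/mol; after the median is added the sum, 10.9 kcal/mol, stands 0.3 kcal/mol away, within the allowance. None of the 62 steps counted is this step. This step's barrier is better taken from ωB97M-V/def2-TZVP, which on the same geometries gives 20.2 kcal/mol.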